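Bonds form and break between a pyrazinyl methyl ketone and an iridium hydride complex in the step `COc1nc(C)cnc1[C:3](C)=[O:6].[IrH+:5]<-1<-2<-3<-4<-5(<-[c]6([c]1(C)[c-]2([c]3(C)[c]46C)C)C)[O:1]CC[NH:7]5C>>COc1nc(C)cnc1[C@@H:3](C)[OH:6].[Ir+:5]<-1<-2<-3<-45([O:1]CC[N:7]5C)<-[c-]5(C)[c]4(C)[c]3([c]2([c]51C)C)C`. As the drawing has it, C3-H5 and O6-H7 form while Ir5-H5 and N7-H7 break. In kind, the step is a transfer of two hydrogens, one from iridium and one from nitrogen, to a carbonyl group. The ligands on Ir5 at the start include pentamethylcyclopentadienyl and an amino alkoxide. An ethylene chain links O1 to N7, which carries a methyl group and H7, and the ring closes at Ir5. On the ketone, C3 bears a methyl group and the pyrazine ring, whose neighbouring ring carbon carries a methoxy group. The whole is neutral, as the charges drawn on the metal and on its ring cancel. Energies and structures come from a neural network potential, OrbMol v2. At the start and at the end the two drawn molecules make up one complex.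

The forecaster saw the structures, the type of step, the method and a remark on the start, but no number. The forecaster took the step as concerted and outer-sphere, with the ketone staying off the metal while iridium passed H5 to C3 as a hydride and N7 passed H7 to O6 as a proton. The carbon ring on iridium and the alkoxide oxygen O1 were both thought to push electron density onto the metal and sharpen the hydride, while the amine proton was judged only mildly acidic yet well placed. The electron-poor diazine ring was taken to activate C3, against a little donation and crowding from the methoxy group. A hydrogen bond from N7-H7 to O6 already in place at the start, together with a compact flow of charge, led the forecaster to a low barrier. The saddle point was pictured as early and asynchronous, with the hydride leading and the proton following, C3-H5 still long and Ir5-H5 only a little stretched. For the overall energy, the gain of a carbon-hydrogen and an oxygen-hydrogen bond and a lingering hydrogen bond from the alcohol were set against the loss of the metal hydride and the cost of an unsaturated metal, and the forecaster settled on a step slightly downhill.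

At the transition state the hydride lies nearer to carbon than to the metal but still bridges both, and the proton is on the move. Ir5-H5 goes from 1.60 Å at the start to 1.92 Å at the transition state, and the guess for Ir5-H5 at the saddle, 1.70 Å, turned out 0.22 Å too short. C3-H5 goes from 1.21 Å at the saddle to 1.10 Å at the end, and the forecast of 1.60 Å for C3-H5 at the saddle point turned out 0.39 Å too long. The angle Ir5-H5-C3 measures 155° at the saddle point. N7-H7 moves from 1.02 Å at the start to 1.17 Å in the transition structure. At the end O6-H7 measures 0.98 Å. No length is given for O6-H7 at the saddle point, where the method is less sure. O6-C3 is 1.21 Å at the start, 1.33 Å in the transition state and 1.42 Å at the end. At the transition state Ir5-N7 stands at 2.10 Å; it is 2.16 Å at the start and 1.96 Å at the end. Ir5-O1 moves from 2.06 Å at the start to 2.00 Å in the transition state and to 1.96 Å at the end.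

OrbMol v2 was fitted to ωB97M-V/def2-TZVPD; a small network taught at that level on like steps corrected the electronic energies. Electronic energies contain no zero-point energy, and a hydrogen moves in this step. Energies are gas-phase electronic energy, measured from the starting minimum. The path climbs to a saddle point 18.9 kcal/mol above the start. One arrangement and conformer of the partners was followed, and a lower one is not ruled out. For the barrier the guess came to 8.0 kcal/mol, 10.9 kcal/mol too low. Counted from the start, the final form is 2.7 kcal/mol higher, and the forecast of -3.0 kcal/mol for the end minus the start was 5.7 kcal/mol too low. Only this one step of the cycle was computed.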